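The forecaster could see the two drawn structures, the list of bonds that change, and the level and medium of the intended calculation; it could see no energy, no distance and no geometry of the saddle point. The reactant is `N#C[C@H]1[C@H:8]2CC[N:1]21`, a bicycle in which N1 and C8 are directly bonded and shared by both rings, with a cyano group on the ring carbon that adjoins both of them. The product is `N#C[C@H]1[C-:8]2CC[NH+:1]21`, drawn with a formal positive charge on N1 and a formal negative charge on C8. Only H8 moves: C8-H8 breaks, and N1-H8 forms. The ring skeleton is drawn the same on both sides. N1, C8 and H8 are the reacting atoms, so the transition state contains a ring of three atoms.

From these structures the forecaster reasoned that a hydrogen passing between two directly bonded atoms would have to sit roughly over the middle of the bond joining them. It reasoned that both partial bonds would then be bent away from their preferred directions, and that such an arrangement should be costly. The forecaster argued that the product should also lie high above the reactant, since it would carry separated charges. In the forecaster's view the cage, the neighbouring cationic nitrogen and the cyano group could offer the carbanion only limited relief. The forecaster concluded that the barrier should lie above the usual range of proton transfers. It reasoned further that a step so costly in energy should have a late transition state, with the bond to carbon expected to be considerably stretched and the bond to nitrogen expected to be already fairly short.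

The geometry comes before the energy. The calculation starts from C8-H8 at 1.09 Å at the reactant end of the path and ends with N1-H8 at 1.02 Å at the product end of the path. At the saddle point it gives 1.23 Å for N1-H8 and 1.36 Å for C8-H8 at the transition state. As for the course of the transfer, the path runs in one stage.

How far each bond has changed needs a convention: bond orders are Wiberg bond orders in the IAO basis and charges are IAO charges, at B3LYP-D3(BJ)/def2-SVP. The calculation gives N1-H8 with a bond order of 0.46 at the transition state and C8-H8 with a bond order of 0.44. By the same count, on average the two forming and breaking bonds stand at 53% of their change in bond order, and the calculation assigns a synchronicity of 0.97 at the transition state. The charges show where the electrons go as H8 crosses. On carbon the calculation finds a charge of -0.01 e on C8 at the reactant end of the path and then a charge of -0.17 e on C8 at the transition state. On the migrating hydrogen it finds a charge of 0.15 e on H8 at the reactant end of the path and then a charge of 0.25 e on H8 at the transition state. On nitrogen it finds a charge of -0.29 e on N1 at the reactant end of the path and then a charge of -0.27 e on N1 at the transition state.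

For the energies a further convention applies: unless something else is named, an energy here is an electronic energy at ωB97M-V/def2-TZVP on geometries from B3LYP-D3(BJ)/def2-SVP in the gas phase, and a barrier is counted from the minimum at the reactant end of the path. The calculation gives a 62.1 kcal/mol barrier in electronic energy above the minimum at the reactant end of the path at ωB97M-V/def2-TZVP//B3LYP-D3(BJ)/def2-SVP in the gas phase. The dependence on the functional was checked as well: on this one geometry the barrier in electronic energy above the minimum at the reactant end of the path in the gas phase comes to 62.9 kcal/mol at B3LYP-D3(BJ)/def2-SVP, 64.3 kcal/mol at M06-2X/def2-TZVP and 62.1 kcal/mol at ωB97M-V/def2-TZVP. For the step as a whole the calculation gives a reaction energy of 45.9 kcal/mol in electronic energy between the minima at the two ends of the path at ωB97M-V/def2-TZVP//B3LYP-D3(BJ)/def2-SVP in the gas phase.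

The guesses can now be taken item by item. On the height of the barrier, the blind forecast of 70.0 kcal/mol for the barrier in electronic energy above the minimum at the reactant end of the path at ωB97M-V/def2-TZVP//B3LYP-D3(BJ)/def2-SVP in the gas phase came out 7.9 kcal/mol too high. On the forming bond, the blind forecast of 1.30 Å for N1-H8 at the transition state came out 0.07 Å too long, which counts as a hit. On the breaking bond, the forecast of 1.40 Å for C8-H8 came out 0.04 Å too long, which counts as a hit. On the position of the saddle point along the path, the blind forecast that the transition state would be late does not hold: the transition state is central.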